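Which groups sit on the reacting atoms in `O=S(C(C)C)(N[C@H:8]1CN(C)C[C@@H]1c1ccc(cc1)-c1c(F)cccc1)=O.c12c(cccc1)C(=O)[N:6]([O:1])C2=O>>c1(F)ccccc1-c1ccc(cc1)[C@@H]1[C:8](NS(C(C)C)(=O)=O)CN(C1)C.[OH:1][N:6]1C(c2c(C1=O)cccc2)=O`? C8 is a ring carbon of the substrate that carries H8 and the nitrogen of the sulfonamide group, and a neighbouring ring carbon bears the aryl group. O1 of the phthalimide oxyl is bonded to N6, the imide nitrogen between two carbonyl groups.

Which bonds change? H8-O1 forms and C8-H8 breaks.

In kind, the step is a hydrogen atom transfer to the phthalimide N-oxyl radical.

What would one expect from these structures? The forecaster was shown the structures, the bonds that change, the method and what was asked, and no number. The forecaster reasoned that the sulfonamide nitrogen should donate into the developing radical at C8, although the sulfonyl group would hold its lone pair partly back. It reasoned that C8-H8 should be weakened moderately. The forecaster thought that the electrophilic oxyl would draw electron density from C8-H8 at the saddle point, and it expected the inductive pull of the ring amine nitrogen to oppose this slightly. The forecaster reasoned that part of the stabilisation of the two partners lying together would be lost at the transition state, which should nudge the barrier upward. The forecaster pictured a slightly late transition state. It expected C8-H8 to be stretched and H8-O1 to be longer than a normal oxygen-hydrogen bond but shorter than the breaking bond.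

How long are the bonds to H8 in the calculated structures? The substrate carries C8-H8 measuring 1.09 Å at the reactant end of the path. The calculation places the hydrogen between the two heavy atoms with 1.22 Å for H8-O1 and 1.32 Å for C8-H8 at the saddle. On the product side stands H8-O1 measuring 1.02 Å at the product end.

The blind forecast of 1.22 Å for H8-O1 in the transition state is exactly the calculated value. For the breaking bond, the guess of 1.32 Å for C8-H8 is exactly the calculated value.

What of the bond from O1 to N6? The three structures show an N6-O1 length of 1.25 Å in the path's first minimum, N6-O1 measuring 1.32 Å at the saddle and N6-O1 measuring 1.36 Å at the product end.

How large is the barrier? The scale is gas-phase electronic energy, from the partners' complex. The neural network potential OrbMol v2 provided the energies and coordinates. The potential was trained to match ωB97M-V with def2-TZVPD. The electronic energies were corrected by a small network trained on similar steps at the potential's target DFT level. The climb comes out as a barrier of 20.9 kcal/mol. Concerning its height, the blind forecast of 14.0 kcal/mol for the barrier lies 6.9 kcal/mol under the calculated value. The barrier counts from one arrangement and conformer of the partners, and a lower one may exist.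

Where do the products lie? This step carries a -3.4 kcal/mol reaction energy from start to end of the path, the products staying together as one complex. The electronic energies contain no zero-point energy, while a hydrogen moves in this step. Not drawn is a hydrogen bond at the end, from the former H8 to a nitrogen (two bonds from C8).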